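`C[CH:5]([CH:2]=[CH2:9])[CH:4](NN)[CH3:8]`

Start with the drawn reactant. C5 carries a methyl group and a vinyl group made of C2 and C9, and it is bonded to C4. C4 carries the hydrazinyl group and the methyl carbon C8, and one of the hydrogens on C8 is named H8. No formal charges anywhere in the drawing. The step as drawn is `C[CH:5]([CH:2]=[CH2:9])[CH:4](NN)[CH3:8]>>C/[CH:5]=[CH:2]\[CH3:9].NN[CH:4]=[CH2:8]`.

Reading across, H8 travels from C8 to the terminal carbon C9 of the vinyl group. C9-H8 forms, H8-C8 breaks, and C5-C4 breaks. C4-C8 rises to a double bond, C2-C5 rises to a double bond, and C9-C2 drops to a single bond. The nitrogen atoms stay on C4, and neither of them is among the atoms that change a bond. One molecule goes in and two come out, `C/[CH:5]=[CH:2]\[CH3:9]` and `[CH2:8]=[CH:4]NN`, the second still carrying the hydrazinyl group. C9 ends as a methyl group of the butene, and C8 ends as the methylene end of the other fragment. At the saddle point the reacting atoms form a ring of six atoms: C9, H8, C8, C4, C5 and C2.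

The saddle point and the minima on both sides were optimised at B3LYP-D3(BJ)/def2-SVP, gas phase. The other levels, B3LYP/def2-SVP, M06-2X/def2-TZVP and ωB97M-V/def2-TZVP, are single points on those structures. How high is this saddle point above the reactant end? How far does that number differ from one level to the next? What does the reaction energy come to at each of them?

Barriers are counted from the minimum at the reactant end of the path; unless something else is named they are given in electronic energy, in the gas phase, at B3LYP-D3(BJ)/def2-SVP.

Shifts now; the barriers themselves come then. At B3LYP-D3(BJ)/def2-SVP, in electronic energy, the D3(BJ) dispersion term moves the barrier, counted from the minimum at the reactant end of the path, by 0.7 kcal/mol, which counts as about the same. Next, set against B3LYP-D3(BJ)/def2-SVP, M06-2X/def2-TZVP//B3LYP-D3(BJ)/def2-SVP raises the barrier, counted from the minimum at the reactant end of the path, by 8.3 kcal/mol, both in electronic energy in the gas phase. Then, set against B3LYP-D3(BJ)/def2-SVP, ωB97M-V/def2-TZVP//B3LYP-D3(BJ)/def2-SVP raises the barrier, counted from the minimum at the reactant end of the path, by 10.0 kcal/mol, both in electronic energy in the gas phase.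

Now the barriers themselves, for the step that carries H8 across to C9. With the saddle point and the minima on both sides kept as optimised at B3LYP-D3(BJ)/def2-SVP, the barrier in electronic energy above the minimum at the reactant end of the path in the gas phase comes to 46.0 kcal/mol at B3LYP-D3(BJ)/def2-SVP, 46.7 kcal/mol at B3LYP/def2-SVP, 54.3 kcal/mol at M06-2X/def2-TZVP and 56.1 kcal/mol at ωB97M-V/def2-TZVP.

What about the other end of the path, where the two fragments stand? Starting again from the level of the geometries, the calculation has a reaction energy in electronic energy between the minima at the two ends of the path at B3LYP-D3(BJ)/def2-SVP in the gas phase that comes to 9.2 kcal/mol. Then comes a reaction energy in electronic energy between the minima at the two ends of the path at B3LYP/def2-SVP//B3LYP-D3(BJ)/def2-SVP in the gas phase that comes to 6.4 kcal/mol. Next in the row stands a reaction energy in electronic energy between the minima at the two ends of the path at M06-2X/def2-TZVP//B3LYP-D3(BJ)/def2-SVP in the gas phase that comes to 11.8 kcal/mol. For the fourth level there is a reaction energy in electronic energy between the minima at the two ends of the path at ωB97M-V/def2-TZVP//B3LYP-D3(BJ)/def2-SVP in the gas phase that comes to 12.1 kcal/mol.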